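In the reactant `O=[C:1]1[N:8]=[C:2](O)O[CH2:6]1` five atoms make up the ring. C1 is a carbonyl carbon, joined inside the ring to the nitrogen N8 and to the methylene carbon C6. N8 is drawn with a double bond to C2, which carries a hydroxyl group and the ring oxygen, and that same oxygen is the other neighbour of C6. In the product `O=[C:1]=[N:8][C:2]1(O)O[CH2:6]1` the methylene carbon stands in a ring of three atoms with C2 and the oxygen, and the carbonyl carbon hangs outside it as part of an isocyanate group on N8. As drawn, C6-C1 breaks and C6-C2 forms. C1-N8 rises to a double bond, and C2-N8 drops to a single bond. The reacting atoms C6, C1, N8 and C2 form a ring of four atoms at the transition state.

From the structures alone, the forecaster reasoned that a stretching C6-C1 would let C1 and N8 relax toward the linear isocyanate arrangement. It reasoned that the methylene carbon would meanwhile be buffered by the neighbouring ring oxygen. The forecaster thought that the new three-membered ring could close only once the old bond had been loosened. It therefore expected C6-C1 to change before C6-C2, and it expected a path in two stages through one saddle point. The forecaster assumed that the product would lie above the reactant, so the transition state should come late. For a carbon migrating between two carbons bound to heteroatoms, the barrier was expected to exceed that of ordinary pericyclic steps.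

Two conventions are needed for following the path: the level is B3LYP-D3(BJ)/def2-SVP in the gas phase and the energies are given in electronic energy, unless something else is named; a barrier is counted from the minimum at the reactant end of the path. Further, by bond order is meant the Wiberg bond order in the IAO basis, by charge the IAO charge.

What deserves attention along the way is the pair of distances from C6, one to the carbonyl carbon and one to the hydroxyl-bearing carbon. In the calculation, at 26% of the stretch of the path in which the bonds change the electronic energy at B3LYP-D3(BJ)/def2-SVP in the gas phase is 53.7 kcal/mol above the minimum at the reactant end of the path, with C6-C2 at 2.03 Å (bond order 0.04), C6-C1 at 1.92 Å (0.71). The same two contacts can then be inspected at the product end of the stretch, where at 99% of that stretch the energy is 55.7 kcal/mol, with C6-C2 at 1.59 Å (bond order 0.86), C6-C1 at 2.40 Å (0.02).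

Where does the saddle point lie between these two points? According to the computed path, the transition state comes at 62% of the stretch of the path in which the bonds change. At that place C6-C1 is further along than C6-C2 at the transition state. On its position, the blind forecast that the transition state would be late does not hold: judged by how far the bond changes have come, the transition state is central.

How are the two bond changes distributed over the stretch? For the old bond, C6-C1 reaches half of its change at 49% of the stretch of the path in which the bonds change, and for the new one, C6-C2 reaches half of its change at 66% of that stretch. The blind forecast that the path would run in two stages does not hold: along the path the bonds change in one stage. As to the sequence of the two bonds, the forecast that C6-C1 would change before C6-C2 along the path has the numbers leaning in its favour: they put C6-C1 ahead, though not by enough on every measure for a firm call.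

There remains the height of the climb. The path's own top corresponds to a 76.7 kcal/mol barrier in electronic energy above the minimum at the reactant end of the path at B3LYP-D3(BJ)/def2-SVP in the gas phase. A single-point treatment on the same geometries yields a 76.9 kcal/mol barrier in electronic energy above the minimum at the reactant end of the path at ωB97M-V/def2-TZVP//B3LYP-D3(BJ)/def2-SVP in the gas phase. Regarding that height, the blind forecast of 50.0 kcal/mol for the barrier in electronic energy above the minimum at the reactant end of the path at B3LYP-D3(BJ)/def2-SVP in the gas phase lies 26.7 kcal/mol under the calculated value.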